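`COC(=O)[C:9]([CH2:2][O:7][CH:6]=[CH2:4])=[CH2:5]`

Two bonds carry this rearrangement: C4-C5 forms and O7-C2 breaks. In the reactant `COC(=O)[C:9]([CH2:2][O:7][CH:6]=[CH2:4])=[CH2:5]`, the methylene C2 links the vinyl ether oxygen O7 to C9, the carbon that bears the ester group and the terminal methylene C5. The product `COC(=O)[C:9](=[CH2:2])[CH2:5][CH2:4][CH:6]=[O:7]` has an aldehyde at C6 and its terminal methylene at C2. Along the chain, C6-O7 rises to a double bond and C2-C9 rises to a double bond, while C4-C6 drops to a single bond and C9-C5 drops to a single bond. The six reacting atoms C4, C6, O7, C2, C9 and C5 close into a ring at the transition state, and the located saddle point has the boat shape.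

How high does this saddle point lie, and from which starting point is the height counted? How does the quoted value depend on the level applied to the same geometry? A convention is needed for any such figure: the level is ωB97M-V/def2-TZVP//B3LYP-D3(BJ)/def2-SVP in the gas phase and the energies are given in electronic energy, unless something else is named; a barrier is counted from the reactant at its lowest located minimum.

With that convention the calculation gives a barrier of 35.3 kcal/mol in electronic energy above the reactant at its lowest located minimum at ωB97M-V/def2-TZVP//B3LYP-D3(BJ)/def2-SVP in the gas phase. A second starting point is available, the minimum that the path itself reaches on the reactant side. Counted from there, the calculation gives a barrier of 32.7 kcal/mol in electronic energy above the minimum at the reactant end of the path at ωB97M-V/def2-TZVP//B3LYP-D3(BJ)/def2-SVP in the gas phase. Both figures describe one saddle point, and a quoted barrier is complete only with its zero named.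

The level is the remaining variable treated for this case. With the geometry kept fixed, the same saddle point gives a barrier in electronic energy above the reactant at its lowest located minimum in the gas phase of 30.7 kcal/mol at B3LYP-D3(BJ)/def2-SVP, 29.5 kcal/mol at B3LYP-D3(BJ)/def2-TZVP, 36.8 kcal/mol at ωB97M-V/def2-SVP and 35.3 kcal/mol at ωB97M-V/def2-TZVP. Each alternative can be set against the geometry's own level. For the change of basis set alone, going from B3LYP-D3(BJ)/def2-SVP to B3LYP-D3(BJ)/def2-TZVP//B3LYP-D3(BJ)/def2-SVP, in electronic energy in the gas phase, lowers the barrier by 1.2 kcal/mol. For the change of functional alone, going from B3LYP-D3(BJ)/def2-SVP to ωB97M-V/def2-SVP//B3LYP-D3(BJ)/def2-SVP, in electronic energy in the gas phase, raises the barrier by 6.1 kcal/mol.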